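The bonds to be made and broken stand in the labelled reaction `CC(C)[C@@H:7]1[CH2:4][c:11]2[cH:10][cH:2][cH:9][cH:6][c:3]21>>CC(C)/[CH:7]=[c:3]1/[c:11](=[CH2:4])[cH:10][cH:2][cH:9][cH:6]1`. Read from left to right, one bond breaks, C7-C4, and no new pair of atoms becomes bonded. The reactant is a benzene ring fused to a four-membered ring, whose atoms are C7, C4, C11 and C3. C3 and C11 are the two fusion carbons, shared with the six-membered ring; C4 is a methylene carbon; and C7 is a stereocentre that bears one hydrogen and the isopropyl group. With C7-C4 broken, the four-membered ring is gone, and C7 and C4 stay attached to the six-membered ring through C3 and C11 alone. The valences of these atoms are then met within the remaining framework. C7-C3 rises to a double bond, and C11-C4 rises to a double bond. C11-C3 drops to a single bond. The change reaches round the six-membered ring: C6-C3, C11-C10 and C2-C9 drop to single bonds, while C10-C2 and C9-C6 rise to double bonds. The product, `[CH2:4]=[c:11]1[cH:10][cH:2][cH:9][cH:6]/[c:3]1=[CH:7]\C(C)C`, has no benzene ring as drawn: its six ring atoms remain, with two double bonds inside the ring and two exocyclic ones at the adjacent carbons C3 and C11. C4 ends as a methylene end, and C7 ends as an alkene carbon with one hydrogen and the isopropyl group. The isopropyl group itself takes part in none of these bond changes, and its carbons bear no labels. The structures establish this list of bonds. How high does the saddle point of this ring opening stand?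

Energies are electronic, at B3LYP-D3(BJ)/def2-SVP; the barrier is counted from the minimum at the reactant end of the path; each number in a solvent rests on single points at the gas-phase geometries and is set against the gas phase; 0.5 kcal/mol or less counts as about the same. The calculation gives the ring opening a barrier of 40.5 kcal/mol in the gas phase. The conductor-like model lowers the barrier by 0.4 kcal/mol in acetonitrile and lowers it by 0.2 kcal/mol in toluene: both count as about the same as in the gas phase. SMD raises the barrier by 0.1 kcal/mol in acetonitrile and raises it by 0.5 kcal/mol in toluene: both count as about the same as in the gas phase. The two continuum models part most for toluene: SMD gives a barrier 0.7 kcal/mol higher than the conductor-like model. The charges are IAO charges. The labelled atoms are C7 and C4 of the four-membered ring as drawn, the fusion carbons C3 and C11, and the ring carbons C10, C2, C9 and C6, and at them C7-C4 breaks, C7-C3, C11-C4, C10-C2 and C9-C6 rise to double bonds, and C11-C3, C6-C3, C11-C10 and C2-C9 drop to single bonds. At the transition state the labelled atoms bear about as much charge, signs aside, as at the reactant end of the path. Take 100 steps computed alike whose labelled atoms bear about as much charge, signs aside, at the transition state: acetonitrile in the conductor-like model lowers the barrier in 51 of them, leaves it about the same in 33 and raises it in 16; this step is among the 33 with about the same barrier; in SMD acetonitrile leaves this step's barrier about the same.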